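I read the groups on the reacting atoms before anything else. I write the step down: `C[C:7]#[N+:3][CH2-:6].C[C:8]#[C:2]C(F)F>>C[C:7]1=[N:3][CH2:6][C:8](C)=[C:2]1C(F)F`. C7 carries a methyl group and sits next to N3, which has the formal positive charge. C6 is a methylene end on N3, with the formal negative charge. On the other partner, C8 carries a methyl group and C2 carries the difluoromethyl group. Those two carbons share the triple bond. Two bonds form, C7-C2 and C6-C8. C2-C8 and N3-C7 are each drawn triple on the left and double on the right. The drawn product has a five-membered ring, and its formal charges are gone.

The step drawn here, read from left to right, is a 1,3-dipolar cycloaddition of a nitrile ylide to an alkyne.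

Now I want energies, and I begin with a forecast made from the structures alone. The forecaster expected a small gap between the frontier orbitals of the ylide and the alkyne, so the barrier should be low. The forecaster thought the difluoromethyl group on C2 would lower the empty orbital of the alkyne. For the overall step, one would expect a strongly negative reaction energy. The forecaster reasoned that two pi bonds would be traded for two strong single bonds. It argued that ring closure would also discharge the formal charges of the ylide.

I fix the convention next: energies are given in electronic energy at ωB97M-V/def2-TZVP//B3LYP-D3(BJ)/def2-SVP in the gas phase, unless something else is named, and a barrier is counted from the complex of the two partners. For the climb, the calculation arrives at a barrier in electronic energy above the complex of the two partners at ωB97M-V/def2-TZVP//B3LYP-D3(BJ)/def2-SVP in the gas phase that comes to 8.7 kcal/mol. The blind forecast of 9.0 kcal/mol for the barrier in electronic energy above the complex of the two partners at ωB97M-V/def2-TZVP//B3LYP-D3(BJ)/def2-SVP in the gas phase lies 0.3 kcal/mol over the calculated value and counts as a hit.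

I keep the geometries and change the method. On the geometries optimised at B3LYP-D3(BJ)/def2-SVP, the saddle point's and those of the minima on both sides, the barrier in electronic energy above the complex of the two partners in the gas phase comes to 7.2 kcal/mol at B3LYP-D3(BJ)/def2-SVP, 7.7 kcal/mol at M06-2X/6-311+G(d,p), 8.3 kcal/mol at M06-2X/def2-TZVP, 9.0 kcal/mol at ωB97X-D/def2-SVP and 8.7 kcal/mol at ωB97M-V/def2-TZVP. I take the shifts one at a time. Set against B3LYP-D3(BJ)/def2-SVP, M06-2X/6-311+G(d,p)//B3LYP-D3(BJ)/def2-SVP moves the barrier, counted from the complex of the two partners, by 0.5 kcal/mol, which counts as about the same, both in electronic energy in the gas phase. The next one is this: set against B3LYP-D3(BJ)/def2-SVP, M06-2X/def2-TZVP//B3LYP-D3(BJ)/def2-SVP raises the barrier, counted from the complex of the two partners, by 1.1 kcal/mol, both in electronic energy in the gas phase. One more remains: set against B3LYP-D3(BJ)/def2-SVP, ωB97X-D/def2-SVP//B3LYP-D3(BJ)/def2-SVP raises the barrier, counted from the complex of the two partners, by 1.8 kcal/mol, both in electronic energy in the gas phase.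

The surroundings come last. I start with one continuum model: going from the gas phase to a conductor-like polarizable continuum model of acetonitrile at B3LYP-D3(BJ)/def2-SVP, in electronic energy, moves the barrier, counted from the complex of the two partners, by 0.8 kcal/mol, which counts as about the same. I switch the model and keep the solvent: going from the gas phase to the SMD (solvation model based on density) continuum model of acetonitrile at B3LYP-D3(BJ)/def2-SVP, in electronic energy, raises the barrier, counted from the complex of the two partners, by 1.2 kcal/mol. Then I change the solvent: going from the gas phase to a conductor-like polarizable continuum model of toluene at B3LYP-D3(BJ)/def2-SVP, in electronic energy, moves the barrier, counted from the complex of the two partners, by 0.5 kcal/mol, which counts as about the same. Its second model completes the set: going from the gas phase to the SMD (solvation model based on density) continuum model of toluene at B3LYP-D3(BJ)/def2-SVP, in electronic energy, moves the barrier, counted from the complex of the two partners, by 0.8 kcal/mol, which counts as about the same.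

I turn to where the step leads. The geometry's method has a reaction energy of -89.2 kcal/mol in electronic energy between the minima at the two ends of the path at B3LYP-D3(BJ)/def2-SVP in the gas phase. The path ends with a reaction energy of -95.0 kcal/mol in electronic energy between the minima at the two ends of the path at ωB97M-V/def2-TZVP//B3LYP-D3(BJ)/def2-SVP in the gas phase. The blind forecast of -75.0 kcal/mol for the reaction energy in electronic energy between the minima at the two ends of the path at ωB97M-V/def2-TZVP//B3LYP-D3(BJ)/def2-SVP in the gas phase lies 20.0 kcal/mol over the calculated value.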